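`C[Si](C)(C)O[C:2]1=[C:4](C)[CH2:7]S[CH2:1]1`

The single change: the group on C2. It is trimethylsiloxy in `C[C:4]1=[C:2](O[Si](C)(C)C)[CH2:1]S[CH2:7]1` and 3-cyanophenyl in `C[C:4]1=[C:2](c2cccc(C#N)c2)[CH2:1]S[CH2:7]1`, and the methyl on C4 stays put in both. The trimethylsiloxy group is tied to C2 through oxygen, the 3-cyanophenyl group through a ring carbon. Both molecules are five-membered rings with one sulfur in the ring and one carbon-carbon double bond.

Written out for the trimethylsiloxy member, the reaction is `C[Si](C)(C)O[C:2]1=[C:4](C)[CH2:7]S[CH2:1]1>>C[Si](C)(C)O[c:2]1[c:4](C)[cH:7]s[cH:1]1.[H][H]`. The sulfur is bonded to C1 and C7, and each of these carbons carries the hydrogen that leaves: H1 on C1, H7 on C7. H1-C1 breaks, C7-H7 breaks and H1-H7 forms, giving `Cc1cscc1O[Si](C)(C)C` and `[H][H]`. The 3-cyanophenyl member has the same labels on the same reacting atoms.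

Where does the change sit relative to all this? C2 is on neither end of those three bonds. It stands next to C1, while C7 lies on the other side of C4.

Open questions for later me: how high is the barrier with each group? What happens at the transition state to H1-C1, the bond beside the group, and to C7-H7 across the ring? Where does each step end?

Barriers come before anything else. For the conventions: unless the sentence names something else, read every energy as electronic energy at ωB97M-V/def2-TZVP on geometries from B3LYP-D3(BJ)/def2-SVP in the gas phase and every barrier as measured from the reactant at its lowest located minimum. In the calculation, from the 3-cyanophenyl member to the trimethylsiloxy member the barrier in electronic energy above the reactant at its lowest located minimum at ωB97M-V/def2-TZVP//B3LYP-D3(BJ)/def2-SVP in the gas phase goes up by 2.1 kcal/mol, from 62.8 kcal/mol to 64.9 kcal/mol. For comparison, a second pair of barriers: the barrier in electronic energy above the reactant at its lowest located minimum at B3LYP-D3(BJ)/def2-SVP in the gas phase for the trimethylsiloxy member, 61.5 kcal/mol, is higher than that for the 3-cyanophenyl member, 59.3 kcal/mol.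

Now the two transition states, and the conventions for reading them: the bond orders are of Wiberg's kind, in the IAO basis and the charges are IAO charges, at B3LYP-D3(BJ)/def2-SVP. The group stands beside C1. The bond to ask about next is H1-C1, then C7-H7 on the other side of the ring. How do these two stand against each other within each member? H1-C1 and C7-H7 are about equally far along at the transition state of the trimethylsiloxy member. C7-H7 and H1-C1 are about equally far along at the transition state of the 3-cyanophenyl member.

And where on the path does the saddle point sit? Computed for the pair, the transition state is central in both members.

Going through the reacting bonds and atoms, member against member, the two members are about the same in the share of its change in bond order that H1-H7 has made, the share of its change in bond order that H1-C1 has made, the share of its change in bond order that C7-H7 has made, the charge on H1, the charge on C7 and the charge on H7, all at the transition state.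

For the end of the step, the calculation has it that the reaction energy in electronic energy between the separate, relaxed molecules of the two sides at ωB97M-V/def2-TZVP//B3LYP-D3(BJ)/def2-SVP in the gas phase for the 3-cyanophenyl member, 16.4 kcal/mol, is lower than that for the trimethylsiloxy member, 18.0 kcal/mol.

Now C1, the carbon beside the group. The charge on C1 at the transition state of the trimethylsiloxy member, -0.32 e, is more negative than that at the transition state of the 3-cyanophenyl member, -0.27 e.

Does the charge on C1 go along with the barrier here?

In this pair the lower barrier in electronic energy above the reactant at its lowest located minimum at ωB97M-V/def2-TZVP//B3LYP-D3(BJ)/def2-SVP in the gas phase goes with the less negative charge on C1 at the transition state.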